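In `C=[C:8](/[N:6]=[N:1]/N)[CH:9]=O>>C=[C:8]=[N:6][N:1](N)[CH:9]=O`, C9-N1 has to be made and C8-C9 has to be broken.

The steps of its class are taken from two public data sets and computed anew: those in which the same pattern of bonds between the same elements forms, breaks and changes in order.

What is the reactant? It is an open chain with C8 as its branch point. C8 is an alkene carbon: it carries a methylene end through a double bond, the formyl carbon C9 through a single bond, and N6 through a single bond. C9 bears one hydrogen and a doubly bonded oxygen. From C8 a chain of three nitrogens runs outward: N6 is doubly bonded to N1, and N1 carries a terminal amino group. N6 bears nothing beyond C8 and N1. Neither side of the reaction carries a formal charge.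

Where does the formyl group go? C9 leaves C8 and arrives at N1, keeping its hydrogen and its oxygen. C8 and N1 are both bonded to N6, and the group passes from one end of that three-atom unit to the other.

What happens to the bonds of that unit? Two of them change order. C8-N6 rises to a double bond and N6-N1 drops to a single bond. The methylene double bond, the carbon-oxygen double bond and the bond from N1 to the amino nitrogen stay as drawn.

What is new in the product, `C=[C:8]=[N:6][N:1](N)[CH:9]=O`? C8 now stands between two double bonds, one to the methylene end and one to N6, and bears no other group. N1 now bears three single bonds, and the formyl group is one of its substituents.

What do the reacting atoms form at the saddle point? There C8, N6, N1 and C9 form a ring of four atoms.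

Geometries from B3LYP-D3(BJ)/def2-SVP; on them electronic energies in the gas phase, barriers from the minimum at the reactant end of the path.

Between M06-2X/def2-TZVP and ωB97M-V/def2-TZVP this step's barrier moves by +0.2 kcal/mol: from 62.9 kcal/mol to 63.1 kcal/mol.

Eight of ten of the 30 steps of its class computed alike show a move between -0.7 kcal/mol and +0.5 kcal/mol, with a median of -0.2 kcal/mol: this step lies inside that span.

Between M06-2X/def2-TZVP and ωB97M-V/def2-TZVP the class's median move is small, -0.2 kcal/mol: on a next step of this class computed alike it is the allowance that counts: 0.7 kcal/mol around the barrier at M06-2X/def2-TZVP with the median added, as in eight of ten or more of these steps.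

This step's own sum, 62.7 kcal/mol, misses its barrier at ωB97M-V/def2-TZVP by 0.4 kcal/mol: within the allowance; without the median added the miss is 0.2 kcal/mol; this step is itself among the 30 steps counted.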